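`C=[CH:5][CH:9](N)[CH:2](O)[CH:4]=O`

Which of the bonds C4-C5, C2-C4 and C9-C5 have to be made, and which broken, in `C=[CH:5][CH:9](N)[CH:2](O)[CH:4]=O>>N/[CH:9]=[CH:2]/O.C=[CH:5][CH:4]=O`?

What is called its class here: steps of two public data sets, computed anew, whose bonds form, break and change in order between the same elements and in the same pattern as this one's.

C4-C5 is the one bond to form. C2-C4 and C9-C5 are the two to break, and all three join carbon to carbon. C2-C9 rises to a double bond.

What does the reactant look like? It is an open chain of five carbon atoms, with no ring and no formal charge. A methylene end is double-bonded to C5, and C5 bears one hydrogen and is joined to C9. C9 bears an amino group and one hydrogen. C2, its neighbour, bears a hydroxyl group and one hydrogen. C4, at the other end of the chain, is an aldehyde carbon with its oxygen and one hydrogen.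

What do the two breaking bonds hold on the chain? C9-C5 ties the vinyl group to C9, and C2-C4 ties the formyl group to C2. These two groups stand on neighbouring carbons, and each of those carbons keeps its nitrogen or oxygen.

Which atoms meet at the saddle point? C2, C9, C5 and C4 are the reacting atoms, and at the saddle point they form a ring of four atoms, in that order around it.

What comes out? Two molecules come out, neither with a ring. The new C4-C5 bond links the vinyl and formyl groups into an unsaturated aldehyde. The second molecule has the new C2-C9 double bond, with the amino group on C9 and the hydroxyl group on C2 drawn trans across it.

On geometries from B3LYP-D3(BJ)/def2-SVP throughout: electronic energies in the gas phase, with barriers from the minimum at the reactant end of the path.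

This step's barrier is 55.6 kcal/mol at B3LYP/def2-SVP and 55.1 kcal/mol at B3LYP-D3(BJ)/def2-SVP: it moves by -0.5 kcal/mol.

That move has a median of -0.5 kcal/mol in its class (413 steps computed alike) and runs from -1.3 kcal/mol to +0.1 kcal/mol in eight of ten: this step lies inside that span.

A small median move, -0.5 kcal/mol: what counts on a next step of this class computed alike is the allowance, 0.8 kcal/mol around the barrier at B3LYP/def2-SVP with the median added: it held in eight of ten or more of these steps.

For this step too the sum came within the allowance: 55.1 kcal/mol, 0.0 kcal/mol from its barrier at B3LYP-D3(BJ)/def2-SVP; without the median added the miss is 0.5 kcal/mol; this step is itself among the 413 steps counted.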